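I look at the sulfur. In `COC(=O)c1ccc([S:9][OH:3])cc1` S9 carries O3, O3 carries H3, and the other thing on S9 is a benzene ring with a methoxycarbonyl group para to S9. The partner is `[CH:1]#[CH:7]`: C1 and C7 share a triple bond, and each bears one hydrogen.

The whole step as drawn is `[CH:1]#[CH:7].COC(=O)c1ccc([S:9][OH:3])cc1>>COC(=O)c1ccc([S@:9]([CH:7]=[CH2:1])=[O:3])cc1`. I read three changes off it. C7-S9 forms. C1-H3 forms. O3-H3 breaks. H3 travels from O3 to C1, and S9 ends up on C7. The product `[CH2:1]=[CH:7][S@:9](=[O:3])c1ccc(C(=O)OC)cc1` has a double bond between C1 and C7, and O3 stays on S9, now doubly bonded and with no hydrogen. All six members make and break these same three bonds.

Now what differs. One thing only: the group on S9. That group sits directly on the atom that takes up the new bond to C7. I sort the six by what S9 is bonded to.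

Four members have a benzene ring on S9. Besides the one I began with, `COc1ccc([S:9][OH:3])cc1` has a methoxy group, `[OH:3][S:9]c1ccc(C(F)(F)F)cc1` a trifluoromethyl group and `[OH:3][S:9]c1ccc(Br)cc1` a bromine, each para to S9. In these four, the variation stands at the opposite end of the ring from S9.

Two members have no ring. `C[S:9][OH:3]` has a methyl group on S9. `CC(C)(C)[S:9][OH:3]` has a tert-butyl group there, whose central carbon bears three methyl groups. In these two, the variation stands right at the carbon bonded to S9.

Three questions are open. How high is the climb for each member? Does the reaction energy change along with it? How far have the bonds come at the saddle point? I take them in turn.

For the energies, the level is ωB97M-V/def2-TZVP//B3LYP-D3(BJ)/def2-SVP in the gas phase, the energies are given in electronic energy and a barrier is counted from the separated molecules, unless something else is named.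

I begin with a pair from the two groups, one with a ring on S9 and one without. In the calculation, the barrier in electronic energy above the separated molecules at ωB97M-V/def2-TZVP//B3LYP-D3(BJ)/def2-SVP in the gas phase for the 4-(methoxycarbonyl)phenyl member, 13.9 kcal/mol, and that for the methyl member, 13.1 kcal/mol, are about the same.

Now I pair the 4-methoxyphenyl member with the tert-butyl member, again one from each group. Here, the barrier in electronic energy above the separated molecules at ωB97M-V/def2-TZVP//B3LYP-D3(BJ)/def2-SVP in the gas phase for the tert-butyl member, 13.9 kcal/mol, is higher than that for the 4-methoxyphenyl member, 12.8 kcal/mol.

Two members remain, the 4-(trifluoromethyl)phenyl member and the 4-bromophenyl member, both with a ring. For this pair, the barrier in electronic energy above the separated molecules at ωB97M-V/def2-TZVP//B3LYP-D3(BJ)/def2-SVP in the gas phase for the 4-(trifluoromethyl)phenyl member, 13.9 kcal/mol, and that for the 4-bromophenyl member, 13.5 kcal/mol, are about the same.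

I have all six now. The six values span a range of 1.1 kcal/mol between the lowest and the highest value of the barrier in electronic energy above the separated molecules at ωB97M-V/def2-TZVP//B3LYP-D3(BJ)/def2-SVP in the gas phase in the series.

Which other quantity changes from member to member? I try the reaction energy and line up all six. In rising order of the reaction energy in electronic energy between the separate, relaxed molecules of the two sides at ωB97M-V/def2-TZVP//B3LYP-D3(BJ)/def2-SVP in the gas phase: the tert-butyl member, -32.5 kcal/mol, and the methyl member, -32.4 kcal/mol, and the 4-methoxyphenyl member, -31.8 kcal/mol, about the same; the 4-bromophenyl member, -30.5 kcal/mol, and the 4-(methoxycarbonyl)phenyl member, -29.8 kcal/mol, and the 4-(trifluoromethyl)phenyl member, -29.7 kcal/mol, about the same. I set that beside the barriers. Across the series the barrier in electronic energy above the separated molecules at ωB97M-V/def2-TZVP//B3LYP-D3(BJ)/def2-SVP in the gas phase shows no usable straight-line relation with the reaction energy in electronic energy between the separate, relaxed molecules of the two sides at ωB97M-V/def2-TZVP//B3LYP-D3(BJ)/def2-SVP in the gas phase.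

Now the saddle point itself. I want to know how far each bond has come, and I need a measure for that. The bond orders are of Wiberg's kind, in the IAO basis, at B3LYP-D3(BJ)/def2-SVP.

I take the methyl member and go bond by bond, starting with the new bond to sulfur. C7-S9 has covered 46% of the way to its product bond order at the transition state of the methyl member. Then the two bonds to H3. C1-H3 has covered 34% of the way to its product bond order, and O3-H3 has covered 35% of the way to its product bond order.

Does H3 leave O3 at the pace at which it reaches C1? At the transition state of the methyl member, O3-H3 and C1-H3 are about equally far along.

I run the same check on a member with a ring, the 4-(methoxycarbonyl)phenyl member. C7-S9 has covered 44% of the way to its product bond order at the transition state of the 4-(methoxycarbonyl)phenyl member. Again the two bonds to H3. C1-H3 has covered 38% of the way to its product bond order, and O3-H3 has covered 39% of the way to its product bond order. The same question about H3 comes back. At the transition state of the 4-(methoxycarbonyl)phenyl member, O3-H3 and C1-H3 are about equally far along.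

What do the three bonds do as a set in every member? I start with the two groups that have no ring. On average the three forming and breaking bonds stand at 38% of their change in bond order at the transition state of the methyl member, and on average the three forming and breaking bonds stand at 37% of their change in bond order at the transition state of the tert-butyl member.

Then the four with a ring, two at a time. On average the three forming and breaking bonds stand at 39% of their change in bond order at the transition state of the 4-methoxyphenyl member, and on average the three forming and breaking bonds stand at 40% of their change in bond order at the transition state of the 4-bromophenyl member. On average the three forming and breaking bonds stand at 40% of their change in bond order at the transition state of the 4-(methoxycarbonyl)phenyl member, and on average the three forming and breaking bonds stand at 40% of their change in bond order at the transition state of the 4-(trifluoromethyl)phenyl member.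

How evenly do the three bonds change? I go through the groups in the same way. The two saddle points with no ring on S9 carry a synchronicity of 0.90 at the transition state of the methyl member and a synchronicity of 0.90 at the transition state of the tert-butyl member. Among the ring members the calculation has a synchronicity of 0.93 at the transition state of the 4-methoxyphenyl member and a synchronicity of 0.95 at the transition state of the 4-bromophenyl member. The last two show a synchronicity of 0.96 at the transition state of the 4-(methoxycarbonyl)phenyl member and a synchronicity of 0.96 at the transition state of the 4-(trifluoromethyl)phenyl member.

One question is left. Where on the path does each saddle point stand? I keep the same grouping. The transition state of the methyl member is early, and the transition state of the tert-butyl member is early. For two of the ring members, the transition state of the 4-methoxyphenyl member is early, and the transition state of the 4-bromophenyl member is early. For the other two, the transition state of the 4-(methoxycarbonyl)phenyl member is central, and the transition state of the 4-(trifluoromethyl)phenyl member is central.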